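I start with what is drawn. The reactant is `C[CH2:5]/[C:8](=[CH:6]\C(=O)O)[NH2:1]`. C8 carries the amino group with N1, the ethyl group through C5, and a double bond to C6. C6 carries a hydrogen and the carboxylic acid group. The product is `C[CH2:5][CH:6](C(=O)O)[C-:8]=[NH2+:1]`. There the ethyl group sits on C6, and C8 keeps only two neighbours, N1 and C6, with a formal negative charge on C8 and a formal positive charge on N1.

Now the bonds. C5-C6 forms. C5-C8 breaks. In the drawing C8-C6 drops to a single bond and C8-N1 rises to a double bond. So the ethyl carbon moves from one end of the former double bond to the other. At the transition state C5, C6 and C8 make a three-membered ring, and N1 stays outside it.

What would one expect from the structures alone? The forecaster reasoned that the reactant is a comfortable conjugated arrangement of amino group, double bond and acid group. It reasoned that giving this up for a divalent carbon should be costly, so the product should lie high. The forecaster concluded that the transition state would be late. The forecaster pictured the migrating carbon in a bridging position shared by C6 and C8, so the two bond changes should go together. It expected one stage, with no intermediate on the way. For the barrier, the forecaster thought the reverse step of such a product should cost little, and it expected the forward barrier to be that cost plus the reaction energy.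

Now I walk the path. I need conventions before any number. For the energies, energies are given in electronic energy at B3LYP-D3(BJ)/def2-SVP in the gas phase, unless something else is named, and a barrier is counted from the minimum at the reactant end of the path. For the bonds, the bond orders are of Wiberg's kind, in the IAO basis.

I go to the top of the path and look at the triangle of C5, C6 and C8. 45% into the stretch of the path in which the bonds change, the electronic energy at B3LYP-D3(BJ)/def2-SVP in the gas phase stands at 86.9 kcal/mol above the minimum at the reactant end of the path; C5-C6 is 2.06 Å long (bond order 0.45), C5-C8 is 1.96 Å long (0.45). That is the saddle point, and the climb to it is a barrier in electronic energy above the minimum at the reactant end of the path at B3LYP-D3(BJ)/def2-SVP in the gas phase that comes to 86.9 kcal/mol. A second level on the same geometry gives a barrier in electronic energy above the minimum at the reactant end of the path at ωB97M-V/def2-TZVP//B3LYP-D3(BJ)/def2-SVP in the gas phase that comes to 85.5 kcal/mol.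

How does that height sit against the forecast? The blind forecast of 68.0 kcal/mol for the barrier in electronic energy above the minimum at the reactant end of the path at B3LYP-D3(BJ)/def2-SVP in the gas phase came out 18.9 kcal/mol too low.

Where on the path is the top? The blind forecast that the transition state would be late does not hold: judged by how far the bond changes have come, the transition state is central.

Next I want the far end, where the ethyl carbon should be looked at against both its old and its new partner. 97% into the stretch of the path in which the bonds change, the electronic energy at B3LYP-D3(BJ)/def2-SVP in the gas phase stands at 53.7 kcal/mol above the minimum at the reactant end of the path; C5-C6 is 1.61 Å long (bond order 0.91), C5-C8 is 2.28 Å long (0.06).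

Two questions remain. On the number of stages, the blind forecast that the path would run in one stage holds: the path has a single stage. And the sequence of the two bonds at C5: the forecast that the two bonds would change together along the path is left without a verdict here.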